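One group is swapped, and that is the whole difference between these two molecules. Both are four-membered rings with one oxygen atom and one carbon-carbon double bond, and both carry a methyl group on the saturated ring carbon. Beside that methyl group, `C[C@@]1(C(F)F)C=CO1` has a difluoromethyl group and `COC(=O)c1ccc([C@@]2(C)C=CO2)cc1` has a 4-(methoxycarbonyl)phenyl group. Nothing else differs.

What must happen to such a ring? It has to open. Here is the reaction for the 4-(methoxycarbonyl)phenyl member, and the difluoromethyl member uses the same atom labels: `COC(=O)c1ccc([C@@:5]2(C)[CH:9]=[CH:1][O:6]2)cc1>>COC(=O)c1ccc(/[C:5](C)=[CH:9]\[CH:1]=[O:6])cc1`. O6-C5 breaks, O6-C1 rises to a double bond, C9-C5 rises to a double bond, and C1-C9 drops to a single bond, all in the same step.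

And where does the swapped group sit? Directly on C5, an atom that loses its bond to O6 in this step. You are changing a reacting atom itself, then, and two things are open. What happens to the barrier? What happens to the breaking bond at that very atom, once you reach the transition state?

Let us put energies on this. Energies are given in electronic energy at ωB97M-V/def2-TZVP//B3LYP-D3(BJ)/def2-SVP in the gas phase, unless something else is named, and a barrier is counted from the reactant at its lowest located minimum. Take the barrier. Going from the difluoromethyl member to the 4-(methoxycarbonyl)phenyl member lowers the barrier in electronic energy above the reactant at its lowest located minimum at ωB97M-V/def2-TZVP//B3LYP-D3(BJ)/def2-SVP in the gas phase by 1.1 kcal/mol, from 27.7 kcal/mol to 26.6 kcal/mol.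

Now go to the two transition states and look at them side by side. The charges are IAO charges and the bond orders are of Wiberg's kind, in the IAO basis, at B3LYP-D3(BJ)/def2-SVP. Where does each one stand on the way from ring to chain? The transition state is central in both members.

Start with the bond that the carbon bearing the swapped group is giving up. How long has O6-C5 become? O6-C5 at the transition state of the 4-(methoxycarbonyl)phenyl member, 2.07 Å, is longer than that bond at the transition state of the difluoromethyl member, 2.02 Å.

What about the charges on the two atoms of that bond? Take the carbon end, which carries the swapped group: the charge on C5 at the transition state of the 4-(methoxycarbonyl)phenyl member, 0.25 e, is more positive than that at the transition state of the difluoromethyl member, 0.22 e. At the oxygen end, the calculation has -0.46 e on O6 at the transition state of the 4-(methoxycarbonyl)phenyl member, set beside -0.44 e on O6 at the transition state of the difluoromethyl member.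

Where does the step end? Each ring has become an open chain, `C/[C:5](=[CH:9]/[CH:1]=[O:6])C(F)F` on one side and `COC(=O)c1ccc(/[C:5](C)=[CH:9]\[CH:1]=[O:6])cc1` on the other, with C5 now doubly bonded to C9 and C1 doubly bonded to O6. Put the two reaction energies next to each other. The reaction energy in electronic energy between the separate, relaxed molecules of the two sides at ωB97M-V/def2-TZVP//B3LYP-D3(BJ)/def2-SVP in the gas phase for the difluoromethyl member, -19.4 kcal/mol, is higher than that for the 4-(methoxycarbonyl)phenyl member, -23.9 kcal/mol.

Finally, set the two barriers side by side again: the barrier in electronic energy above the reactant at its lowest located minimum at B3LYP-D3(BJ)/def2-SVP in the gas phase for the difluoromethyl member, 24.8 kcal/mol, is higher than that for the 4-(methoxycarbonyl)phenyl member, 21.9 kcal/mol.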